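Notes to self on one step, written so I can rebuild it later: `O=C1CC[N+:1](=[CH2:5])[N-:9]1.CN(C)C(=O)[CH:8]=[CH2:6]>>CN(C)C(=O)[C@H:8]1[N:9]2C(=O)CC[N:1]2[CH2:5][CH2:6]1`.

The forecaster's first thought on seeing these structures was that the positive charge would sit on N1 with the methylene carbon C5 as the electrophilic end, and that the negative N9 would be the nucleophilic end. On the alkene side, the forecaster reasoned that the dimethylamide group on C8 would leave the terminal C6 as the electron-poor position. It mistakenly judged that pairing C5 with C6 and N9 with C8 would be the natural charge match, when these polarities in fact match the nucleophilic N9 with the electron-poor C6. The forecaster expected C5-C6 to be the shorter forming bond at the transition state. It reasoned that N9-C8 would stay longer because that bond would join two substituted centres, and that the nitrogen lone pair would be partly delocalized into the ring carbonyl. The forecaster assumed a strongly exothermic step that would form two sigma bonds and a stable fused bicyclic amide. That should bring the transition state early along the path, with both forming bonds still long. The forecaster reasoned that the entropic cost of bringing two molecules together would lift the free-energy barrier well above the electronic one.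

Back to the drawing before any numbers. C5-C6 and N9-C8 are the two bonds that form. C5-N1 drops to a single bond, and C6-C8 drops to a single bond. In the left-hand molecule N1 and N9 are ring neighbours, and N9 is bound to the ring carbonyl carbon. The product as drawn has two fused five-membered rings.

The step drawn here, read from left to right, is a 1,3-dipolar cycloaddition of an azomethine imine to an alkene. Partner A is `[CH2:5]=[N+:1]1CCC(=O)[N-:9]1`, which bears N1, C5 and N9, and partner B is `[CH2:6]=[CH:8]C(=O)N(C)C`, which bears C6 and C8.

What does the saddle point look like? It comes with a single imaginary frequency of 434i cm-1. The path has a single stage. The transition state here is endo, with the dimethylamide carbonyl group s-cis to the reacting C6-C8 double bond.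

How far apart are the reacting ends at that point? Take the carbon-carbon pair to begin with. The optimised structure has C5-C6 at 2.02 Å at the transition state, to set beside C5-C6 at 1.53 Å at the product end of the path. The blind forecast of 2.18 Å for C5-C6 at the transition state proved 0.16 Å too long.

The nitrogen-carbon contact spans N9-C8 at 2.44 Å, and the finished ring has N9-C8 at 1.46 Å at the product end of the path. The blind forecast of 2.50 Å for N9-C8 at the transition state proved 0.06 Å too long, which counts as a hit.

Bond order is the other measure, and a note on terms belongs here: the bond orders are of Wiberg's kind, in the IAO basis and the charges are IAO charges, at B3LYP-D3(BJ)/def2-SVP. The forming bonds show a bond order of 0.49 for C5-C6 at the transition state and a bond order of 0.23 for N9-C8. The two drawn double bonds stand at a bond order of 1.32 for C5-N1 and a bond order of 1.46 for C6-C8. Put as progress, C5-C6 has made 48% of its change in bond order, and N9-C8 has made 22% of its change in bond order. The two forming bonds have made 35% of their change in bond order on average. The blind forecast that the transition state would be early holds: the transition state is early.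

Next, the motion across the saddle. Of the stretching of the two forming bonds in the imaginary mode, C5-C6 makes up 90%, and of the stretching of the two forming bonds in the imaginary mode, N9-C8 makes up 10%.

Now the separate partners and their frontier orbitals. Partner A has the HOMO of partner A at -6.2 eV at B3LYP-D3(BJ)/def2-SVP and the LUMO of partner A at -1.7 eV at B3LYP-D3(BJ)/def2-SVP. Partner B has the HOMO of partner B at -6.5 eV at B3LYP-D3(BJ)/def2-SVP and the LUMO of partner B at -1.1 eV at B3LYP-D3(BJ)/def2-SVP. Across the pair, the gap from the HOMO of partner A to the LUMO of partner B at B3LYP-D3(BJ)/def2-SVP, 5.2 eV, is larger than the gap from the HOMO of partner B to the LUMO of partner A at B3LYP-D3(BJ)/def2-SVP, 4.9 eV. On charge flow, partner A has given up 0.06 e of charge at the transition state, and partner B has taken up 0.06 e of charge at the transition state.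

Then the energies, which I keep for the end of these notes. One convention for them: energies are given in free energy (low modes after Grimme, 1 atm) at B3LYP-D3(BJ)/def2-TZVP//B3LYP-D3(BJ)/def2-SVP in the gas phase and a barrier is counted from the separated molecules, unless something else is named.

What does it cost to bend each partner into shape? The electronic distortion energy of partner B at B3LYP-D3(BJ)/def2-SVP in the gas phase, 8.8 kcal/mol, is smaller than that of partner A, 13.0 kcal/mol. Once bent, the partners meet with an electronic interaction energy of -30.2 kcal/mol between the two distorted partners at the transition state at B3LYP-D3(BJ)/def2-SVP in the gas phase.

Over the whole step the calculation gives a reaction energy of -16.1 kcal/mol between the separate, relaxed molecules of the two sides, in free energy (low modes after Grimme, 1 atm) at B3LYP-D3(BJ)/def2-TZVP//B3LYP-D3(BJ)/def2-SVP in the gas phase.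

What remains is the height of the pass. The climb comes out as a barrier of 15.3 kcal/mol above the separated molecules, in free energy (low modes after Grimme, 1 atm) at B3LYP-D3(BJ)/def2-TZVP//B3LYP-D3(BJ)/def2-SVP in the gas phase. The blind forecast of 20.0 kcal/mol for the barrier in free energy (low modes after Grimme, 1 atm) above the separated molecules at B3LYP-D3(BJ)/def2-TZVP//B3LYP-D3(BJ)/def2-SVP in the gas phase proved 4.7 kcal/mol too high. This step's reaction energy is better taken from ωB97M-V/def2-TZVP, which on the same geometries gives -27.3 kcal/mol in free energy.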